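`N=[C:5](N)[NH2:6].C[C:9](C)=[NH:7]`

Take C9-N6 and N7-C5, the two bonds that have to be made, and C5-N6, the one that has to be broken, and read them off the reaction as you see it drawn: `N=[C:5](N)[NH2:6].C[C:9](C)=[NH:7]>>[H]/N=[C:5](/N)[NH:7][C:9](C)(C)[NH2:6]`. Steps of two public data sets, computed anew, with the same pattern of forming, breaking and order-changing bonds between the same elements make up its class.

What does each molecule bring? One is guanidine. Its central carbon, C5, carries three nitrogens: an imino nitrogen by a double bond and two amino groups by single bonds, and one of those amino nitrogens is N6, with its two hydrogens. The other is the imine of acetone. Its carbon, C9, carries two methyl groups and a double bond to N7, and N7 carries one hydrogen. You will notice that neither carbon bears a hydrogen, and that neither molecule has a ring or a charge as drawn.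

Now, what happens to N6? It starts on C5 and ends on C9: C5-N6 breaks and C9-N6 forms. And N7? It stays on C9 and takes on C5 as a second carbon partner: N7-C5 forms, and C9-N7 drops to a single bond. How many atoms react? Four: at the saddle point C5, N6, C9 and N7 form a ring of four atoms, with N6 between C5 and C9 and N7 between C9 and C5. Do any hydrogens change places? As drawn they do not: N6 keeps its two and N7 its one.

What is new in the product? N7 now bridges C5 and C9, and C9 bears four single bonds, to its two methyl groups, N6 and N7.

Barriers from the separated molecules, in electronic energy, in the gas phase, on geometries optimised at B3LYP-D3(BJ)/def2-SVP. -0.6 kcal/mol: by so much this step's barrier moves from M06-2X/def2-TZVP, 53.0 kcal/mol, to ωB97M-V/def2-TZVP, 52.4 kcal/mol. That move has a median of -0.8 kcal/mol in its class (106 steps computed alike) and runs from -1.7 kcal/mol to 0.0 kcal/mol in eight of ten: this step lies inside that span. For a next step of this class computed alike: add the class's median to the barrier at M06-2X/def2-TZVP and allow for 0.9 kcal/mol: in eight of ten or more of these steps the sum lay that near the barrier at ωB97M-V/def2-TZVP. On this step itself 53.0 kcal/mol with the median added gives 52.2 kcal/mol, 0.2 kcal/mol from the 52.4 kcal/mol at ωB97M-V/def2-TZVP: within that allowance; without the median added the miss is 0.6 kcal/mol; this step is itself among the 106 steps counted.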